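`CC(=O)O[CH:9]=[C:8](C)C.C[C:2](=[O:4])[O:10][OH:1]`

Bonds made and broken in this step: C9-O1 and C8-O1 form, H1-O4 forms, and O1-H1 and O1-O10 break. That is an oxygen atom transfer with a proton shuffle inside the peracid.

The partners are the enol acetate `CC(=O)OC=C(C)C` and the peracid `CC(=O)OO`. With labels the whole step reads `CC(=O)O[CH:9]=[C:8](C)C.C[C:2](=[O:4])[O:10][OH:1]>>CC(=O)O[C@@H:9]1[C:8](C)(C)[O:1]1.C[C:2]([OH:4])=[O:10]`. O1 is the terminal oxygen of the peracid; it carries H1 and is tied to O10. It ends up bridging C9 and C8, so a three-membered ring closes in `CC(=O)O[C@H:9]1[O:1][C:8]1(C)C`. C9 carries the acetoxy group, C8 the two methyl groups. The bond C9-C8 drops to a single bond. On the peracid side, H1 leaves O1 and lands on the carbonyl oxygen O4. O10-C2 rises to a double bond and C2-O4 drops to a single bond, which leaves `CC(=O)O`. Note to self: the carbonyl oxygen and the hydroxyl oxygen of the acid have swapped roles.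

The saddle point and the minima on both sides were optimised at B3LYP-D3(BJ)/def2-SVP in the gas phase; every other level is a single point on those structures. Convention for these notes: energies are given in electronic energy at B3LYP-D3(BJ)/def2-SVP in the gas phase, unless something else is named, and a barrier is counted from the separated molecules.

Questions to answer. How high is the barrier at the geometry's own level? What does each of the other three levels do to it, and by how much? What does each level give for the reaction energy?

Shifts come before the absolute values. Staying with the dispersion-corrected level and changing only the basis set: in electronic energy in the gas phase, the change from B3LYP-D3(BJ)/def2-SVP to B3LYP-D3(BJ)/def2-TZVP//B3LYP-D3(BJ)/def2-SVP raises the barrier, counted from the separated molecules, by 1.4 kcal/mol. Next, in electronic energy in the gas phase, the change from B3LYP-D3(BJ)/def2-SVP to B3LYP/6-31G(d)//B3LYP-D3(BJ)/def2-SVP raises the barrier, counted from the separated molecules, by 3.8 kcal/mol. Then the remaining level: in electronic energy in the gas phase, the change from B3LYP-D3(BJ)/def2-SVP to M06-2X/6-31G(d)//B3LYP-D3(BJ)/def2-SVP raises the barrier, counted from the separated molecules, by 13.7 kcal/mol.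

Now the barriers themselves, same order. The reference value is a 9.2 kcal/mol barrier in electronic energy above the separated molecules at B3LYP-D3(BJ)/def2-SVP in the gas phase. The single point with the second basis set yields a 10.6 kcal/mol barrier in electronic energy above the separated molecules at B3LYP-D3(BJ)/def2-TZVP//B3LYP-D3(BJ)/def2-SVP in the gas phase. After that I have a 13.1 kcal/mol barrier in electronic energy above the separated molecules at B3LYP/6-31G(d)//B3LYP-D3(BJ)/def2-SVP in the gas phase. The fourth entry is a 22.9 kcal/mol barrier in electronic energy above the separated molecules at M06-2X/6-31G(d)//B3LYP-D3(BJ)/def2-SVP in the gas phase.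

Reaction energies, same order again. The calculation gives a reaction energy in electronic energy between the separate, relaxed molecules of the two sides at B3LYP-D3(BJ)/def2-SVP in the gas phase that comes to -51.7 kcal/mol. The second entry is a reaction energy in electronic energy between the separate, relaxed molecules of the two sides at B3LYP-D3(BJ)/def2-TZVP//B3LYP-D3(BJ)/def2-SVP in the gas phase that comes to -49.1 kcal/mol. The third is a reaction energy in electronic energy between the separate, relaxed molecules of the two sides at B3LYP/6-31G(d)//B3LYP-D3(BJ)/def2-SVP in the gas phase that comes to -49.4 kcal/mol. The fourth is a reaction energy in electronic energy between the separate, relaxed molecules of the two sides at M06-2X/6-31G(d)//B3LYP-D3(BJ)/def2-SVP in the gas phase that comes to -57.4 kcal/mol.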